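`Fc1cc(F)cc([C:10]([CH:9]=[C:4]=[O:1])=[O:7])c1.[CH:8]#[CH:2]>>Fc1cc(F)cc(-[c:10]2[cH:9][c:4](=[O:1])[cH:2][cH:8][o:7]2)c1`

`CC(=O)OC[C:10](=[O:7])[CH:9]=[C:4]=[O:1].[CH:8]#[CH:2]>>CC(=O)OC[c:10]1[o:7][cH:8][cH:2][c:4](=[O:1])[cH:9]1`

Each of the two reactions drawn here, read from left to right, is a [4+2] cycloaddition of an alpha-oxoketene with an alkyne to a 4H-pyran-4-one.

The two reactions differ at one place, the group on C10: in the 3,5-difluorophenyl member it is a benzene ring with two fluorine atoms, each meta to the ring carbon bonded to C10; in the acetoxymethyl member it is a methylene carbon bonded to C10 and to an acetate oxygen. The rest of the drawings is shared. Each alpha-oxoketene carries a ketene unit made of O1, C4 and C9, and C9 is bonded to the carbonyl carbon C10, whose oxygen is O7. The partner in each reaction is acetylene, its two carbons C8 and C2 joined by a triple bond. Two bonds form, O7-C8 and C4-C2, and no drawn link between atoms breaks. C10-O7 drops to a single bond, C9-C4 drops to a single bond, C10-C9 rises to a double bond, and C8-C2 is drawn as a double bond in the products. The changed group sits on C10, an atom that takes part in neither new bond; C10 is directly bonded to O7, one end of O7-C8. Each product has a six-membered ring. That ring runs through O7, C8, C2, C4, C9 and C10 in this sequence, with O1 as the carbonyl oxygen on C4. The 3,5-difluorophenyl member gives the ring with the 3,5-difluorophenyl group on C10, and the acetoxymethyl member gives the ring with the acetoxymethyl group on C10.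

Two barriers that lie 1.0 kcal/mol or less apart count as too close to call; no structure is optimised anew in the solvent model: the geometries are the gas-phase ones; the zero of both barriers is the separated molecules; the barriers are given in electronic energy, all of them at B3LYP-D3(BJ)/def2-SVP.

In the gas phase the calculation gives 14.4 kcal/mol for the 3,5-difluorophenyl member and 15.9 kcal/mol for the acetoxymethyl member; between the two lies a gap of 1.5 kcal/mol, the 3,5-difluorophenyl member being the lower.

In a conductor-like polarizable continuum model of acetonitrile the barrier is 17.6 kcal/mol for the 3,5-difluorophenyl member and 18.4 kcal/mol for the acetoxymethyl member; with 0.8 kcal/mol between the two, the barriers are too close to call.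

Set against the gas phase, the conductor-like model of acetonitrile moves the 3,5-difluorophenyl member's barrier by +3.2 kcal/mol and the acetoxymethyl member's by +2.5 kcal/mol: the gap (the acetoxymethyl member's barrier less the 3,5-difluorophenyl member's) goes from +1.5 kcal/mol to +0.8 kcal/mol and so moves by 0.7 kcal/mol.

Over 299 counted pairs, made of 216 reactions of this class, a single barrier moves by a median of 2.6 kcal/mol, the gap of a pair by a median of 0.4 kcal/mol, signs left aside; eight of ten gaps stay within 0.7 kcal/mol; where the gap is called in the gas phase, in 196 pairs, the order holds in the conductor-like model of acetonitrile in 170, turns in 2 and is too close to call in 24; this pair is among those counted.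

Should a further pair of this class come up, the gap in the conductor-like model of acetonitrile is usually found within 0.7 kcal/mol of the gap in the gas phase; against a gap's 0.4 kcal/mol, a barrier's own median move is 2.6 kcal/mol: twice as much or more; these numbers are on the change of medium alone, not on how true the continuum model is.

Worked on this pair: a move of 0.7 kcal/mol, within the allowance of 0.7 kcal/mol; the pair's order, called in the gas phase, comes too close to call in the conductor-like model of acetonitrile.

How often such an estimate holds was counted on some computed cases of the class; for further cases it may hold less often.

The gas-phase barriers are better taken from ωB97M-V/def2-TZVP, which on the same geometries gives 22.3 kcal/mol for the 3,5-difluorophenyl member and 22.5 kcal/mol for the acetoxymethyl member. By those values the two barriers are too close to rank.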